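In `C/[N+:8]([O-:4])=[CH:2]/C#N.C[C:7](C1CC1)=[S:5]>>C[N:8]1[O:4][C@@:7](C)(C2CC2)[S:5][C@H:2]1C#N` I need two new bonds, C2-S5 and O4-C7. C2-N8 drops to a single bond. S5-C7 drops to a single bond as well. The new ring runs C2, N8, O4, C7, S5, and I keep that ring in mind.

That is the cyano member. Now I write down its partner in the pair, the methyl member: `C/[CH:2]=[N+:8](/C)[O-:4].C[C:7](C1CC1)=[S:5]>>C[C@@H:2]1[N:8](C)[O:4][C@:7](C)(C2CC2)[S:5]1`. The thiocarbonyl molecule `C[C:7](=[S:5])C1CC1` is the same in both. N8 carries a methyl group in both. One thing differs: the group on C2, a cyano group in one member and a methyl group in the other. C2 is an end of the new bond C2-S5. The change stands directly on a reacting atom, then.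

That leaves me with three questions. What happens to the barrier? What happens at each transition state? Where does each step end?

I take the barrier now. What follows is electronic energy at ωB97M-V/def2-TZVP on geometries from B3LYP-D3(BJ)/def2-SVP in the gas phase, with each barrier counted from the separated molecules, wherever nothing else is named. From the methyl member to the cyano member the barrier in electronic energy above the separated molecules at ωB97M-V/def2-TZVP//B3LYP-D3(BJ)/def2-SVP in the gas phase goes up by 1.7 kcal/mol, from 0.7 kcal/mol to 2.4 kcal/mol.

On to the transition states, endo for the cyano member and endo for the methyl member. I am about to talk about the progress of bonds, and I fix my measure here: the bond orders are of Wiberg's kind, in the IAO basis, at B3LYP-D3(BJ)/def2-SVP.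

The group stands on C2. The bond I ask about now is C2-S5. How long is it in each member? C2-S5 at the transition state of the cyano member, 2.44 Å, is shorter than that bond at the transition state of the methyl member, 2.50 Å.

I move to the other new bond, O4-C7, and to the progress of both. The two members are about the same in the O4-C7 distance, the share of its change in bond order that C2-S5 has made and the share of its change in bond order that O4-C7 has made, all at the transition state.

Inside the cyano member, how do the two new bonds stand against each other? O4-C7 and C2-S5 are about equally far along at the transition state of the cyano member.

I go on to the end of the path. Where does each member land once the ring is closed? The reaction energy in electronic energy between the separate, relaxed molecules of the two sides at ωB97M-V/def2-TZVP//B3LYP-D3(BJ)/def2-SVP in the gas phase for the methyl member, -27.1 kcal/mol, and that for the cyano member, -27.1 kcal/mol, are about the same.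

One more pair of barriers is left for me to read. The barrier in electronic energy above the separated molecules at B3LYP-D3(BJ)/def2-SVP in the gas phase for the methyl member, -3.9 kcal/mol, is lower than that for the cyano member, -1.8 kcal/mol.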